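Which bonds must be made and broken in `COc1cccc(/[N:9]=[CH:5]/[N-:3][N+:4]#[C:6]C)c1>>COc1cccc(-[n:9]2[c:6](C)[n:4][n:3][cH:5]2)c1`, and what does the calculation give for its barrier?

As drawn, from left to right, this step is a ring closure of an N-imidoyl nitrile imine to a 4H-1,2,4-triazole.

The one bond to be made is C6-N9; none is broken outright, and the other changes are changes of bond order between atoms that stay joined. In the reactant, C6 carries a methyl group and is triple-bonded to N4, which has a formal positive charge. N4 is joined to N3, which has a formal negative charge. N3 is joined to C5, which bears one hydrogen and is double-bonded to N9, and N9 carries a phenyl ring with a methoxy group meta to it. C6 and N9 are the two ends of this open chain of five atoms. In the same step, written with localised bonds, C5-N9 drops to a single bond, N3-C5 rises to a double bond and C6-N4 becomes a double bond. The new five-membered ring is neutral, and N9 now has three single bonds, two of them within the ring.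

The geometries come from B3LYP-D3(BJ)/def2-SVP; the barriers, electronic energies in the gas phase, count from the reactant at its lowest located minimum. This step's barrier reads 6.0 kcal/mol at B3LYP-D3(BJ)/def2-SVP and 4.6 kcal/mol at ωB97M-V/def2-TZVP, a move by -1.4 kcal/mol. Of its class 65 steps are computed alike: for them that move has a median of -1.1 kcal/mol, and eight of ten lie between -1.8 kcal/mol and -0.8 kcal/mol: this step lies inside that span. The ωB97M-V/def2-TZVP barrier of a next step computed alike is estimated from its B3LYP-D3(BJ)/def2-SVP barrier by adding the class's median, and 0.7 kcal/mol is the allowance: for eight of ten or more of the counted steps the allowance was enough. Taken as it is, this step's barrier at B3LYP-D3(BJ)/def2-SVP misses the one at ωB97M-V/def2-TZVP by 1.4 kcal/mol; the class's median added gives a sum of 4.9 kcal/mol, 0.3 kcal/mol away: within the allowance. None of the 65 steps counted is this step.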